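One group changes between these two reactions: the substituent on the methylene carbon of the aldehyde partner. In one member it is dimethylcarbamoyl, in the other 2-fluorophenyl. The diene, `C=C/C=C/C`, is the same in both. With labels, the dimethylcarbamoyl member is `C/[CH:2]=[CH:6]/[CH:8]=[CH2:4].CN(C)C(=O)C[CH:7]=[O:3]>>CN(C)C(=O)C[C@@H:7]1[C@H:2](C)[CH:6]=[CH:8][CH2:4][O:3]1` and the 2-fluorophenyl member is `C/[CH:2]=[CH:6]/[CH:8]=[CH2:4].Fc1ccccc1C[CH:7]=[O:3]>>C[C@H:2]1[CH:6]=[CH:8][CH2:4][O:3][C@H:7]1Cc1ccccc1F`.

Reading the drawings: C2-C7 forms between the methyl-bearing end of the diene and the aldehyde carbon, and C4-O3 forms between the methylene end of the diene and the aldehyde oxygen. The ring that closes has six atoms: C7, C2, C6, C8, C4 and O3. Inside it, C2-C6 drops to a single bond, C8-C4 drops to a single bond, C7-O3 drops to a single bond, and C6-C8 rises to a double bond.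

Where does the change sit relative to all this? The varied group touches no reacting atom. One carbon, the methylene, stands between the group and C7.

Open points for later me. What does swapping the group do to the barrier? Does the swap reach C2-C7, the bond at C7? Does it reach C4-O3, out at the oxygen? Does the step end at a different energy?

For the energies, here the level is ωB97M-V/def2-TZVP//B3LYP-D3(BJ)/def2-SVP in the gas phase, energies are told in electronic energy and a barrier is measured from the separated molecules, save where something else is named. Now the swap itself: going from the dimethylcarbamoyl member to the 2-fluorophenyl member raises the barrier in electronic energy above the separated molecules at ωB97M-V/def2-TZVP//B3LYP-D3(BJ)/def2-SVP in the gas phase by 2.4 kcal/mol, from 23.5 kcal/mol to 25.9 kcal/mol.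

Next, the two transition states. In each, the reacting atoms form a ring of six atoms, endo. Where along the path does each one stand? In the calculation, the transition state is central in both members.

Now the bonds. C7 carries the methylene that holds the group. The bond to ask about next is C2-C7, then C4-O3. How far has each come in the dimethylcarbamoyl member, and how far in the 2-fluorophenyl member? How evenly do they change? For these questions, bond orders are Wiberg bond orders in the IAO basis, at B3LYP-D3(BJ)/def2-SVP. Side by side, the two members are about the same in the mean share of their change in bond order that the two forming bonds have made, the share of its change in bond order that C2-C7 has made, the share of its change in bond order that C4-O3 has made and the synchronicity, all at the transition state.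

Where does the step end? Both products are drawn with the methyl on C2 and the chain holding the varied group on C7. For the end of the step, the reaction energy in electronic energy between the separate, relaxed molecules of the two sides at ωB97M-V/def2-TZVP//B3LYP-D3(BJ)/def2-SVP in the gas phase for the dimethylcarbamoyl member, -26.8 kcal/mol, and that for the 2-fluorophenyl member, -26.7 kcal/mol, are about the same.

The geometries carry their own pair of barriers, to set beside the pair above. As a last entry, the barrier in electronic energy above the separated molecules at B3LYP-D3(BJ)/def2-SVP in the gas phase for the 2-fluorophenyl member, 20.4 kcal/mol, is higher than that for the dimethylcarbamoyl member, 16.1 kcal/mol.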